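Notes to myself on one step, drawn with labels on the reacting atoms: `FC(F)(F)C(F)(F)[C:7](CCC/[CH:1]=[CH:4]/[CH:3]=[CH2:5])=[CH2:6]>>FC(F)(F)C(F)(F)[C@@:7]12CCC[C@@H:1]1[CH:4]=[CH:3][CH2:5][CH2:6]2`.

The forecaster thought the two new bonds would form in very unequal surroundings. The step drawn here, read from left to right, is an intramolecular Diels-Alder reaction.

Now the drawing, atom by atom. The chain C1, C4, C3, C5 holds two double bonds, C4-C1 and C5-C3, and C5 is a terminal methylene carbon. C7 is double-bonded to C6, a second terminal methylene carbon. C7 also carries the perfluoroethyl group, and three methylene groups tie it back to C1. Two bonds form, C5-C6 and C1-C7. C3-C4 rises to a double bond, while C5-C3, C4-C1 and C6-C7 each drops to a single bond. The product has a five-membered ring fused to a six-membered ring, with one double bond left in the six-membered ring. C1-C7 is the bond the two rings share. C7 ends up with four carbon neighbours: C1, C6, a tether carbon and the perfluoroethyl carbon. C1 keeps its hydrogen.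

The forecaster reasoned that C7 would be the awkward end because it would turn into a quaternary centre. It expected C1-C7 to be the longer of the two forming bonds at the transition state. The forecaster assumed that C5-C6 would form more readily since both its carbons would be terminal methylene carbons. It expected that bond to be considerably shorter. The forecaster argued that the perfluoroethyl group would pull electron density from the alkene by induction and help the diene donate into it. It reasoned that this help and the tether would bring the barrier down somewhat. The forecaster pictured a central transition state between reactant and product.

Three questions for later me: how long are the forming bonds at the saddle point, how far has the path come there, and how high is the climb?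

Now the calculation. Its saddle point has a cis ring fusion, and the path runs in one stage. Start with the bond between the two methylene carbons. The optimised structure has C5-C6 at 2.14 Å at the transition state. The forecast of 2.12 Å for C5-C6 was 0.02 Å too short, which counts as a hit. Next comes the bond at the carbon bearing the perfluoroethyl group, where the computed geometry has C1-C7 at 2.39 Å. The forecast of 2.45 Å for C1-C7 was 0.06 Å too long, which counts as a hit. For scale, the two new bonds stand at C5-C6 at 1.53 Å at the product end of the path and C1-C7 at 1.57 Å.

How far has each bond come? The bond orders are of Wiberg's kind, in the IAO basis and the charges are IAO charges, at B3LYP-D3(BJ)/def2-SVP. The new bonds carry a C5-C6 bond order of 0.42 at the transition state and a C1-C7 bond order of 0.28. The two drawn double bonds of the diene show a C5-C3 bond order of 1.47 and a C4-C1 bond order of 1.52, and the alkene shows a C6-C7 bond order of 1.47. The bond in the middle of the diene shows a C3-C4 bond order of 1.38. C5-C6 has made 42% of its change in bond order, and C1-C7 has made 29% of its change in bond order. On average the two forming bonds stand at 35% of their change in bond order. The calculation also gives a synchronicity of 0.82 at the transition state.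

Now the position of the saddle point along the path. The blind forecast that the transition state would be central does not hold: this is an early transition state.

On to the energies. The level is PBE0-D3(BJ)/def2-TZVP//B3LYP-D3(BJ)/def2-SVP in the gas phase and the energies are given in enthalpy, unless something else is named; a barrier is counted from the minimum at the reactant end of the path. Does the medium shift the climb? Going from the gas phase to the SMD (solvation model based on density) continuum model of toluene at B3LYP-D3(BJ)/def2-SVP, in electronic energy, moves the barrier, counted from the reactant at its lowest located minimum, by 0.2 kcal/mol, which counts as about the same. Going from the gas phase to the SMD (solvation model based on density) continuum model of acetonitrile at B3LYP-D3(BJ)/def2-SVP, in electronic energy, moves the barrier, counted from the reactant at its lowest located minimum, by 0.1 kcal/mol, which counts as about the same. The step as a whole carries a -42.4 kcal/mol reaction energy in enthalpy between the minima at the two ends of the path at PBE0-D3(BJ)/def2-TZVP//B3LYP-D3(BJ)/def2-SVP in the gas phase.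

That leaves the climb itself, across all the functionals in the calculation. For the gas-phase path, the barrier in enthalpy above the minimum at the reactant end of the path in the gas phase, always with the saddle point and the minima on both sides as optimised at B3LYP-D3(BJ)/def2-SVP, comes to 17.4 kcal/mol at B3LYP-D3(BJ)/def2-SVP, 17.2 kcal/mol at B3LYP-D3(BJ)/6-31G(d), 21.5 kcal/mol at M06-2X/def2-TZVP, 22.3 kcal/mol at ωB97M-V/def2-TZVP and 16.6 kcal/mol at PBE0-D3(BJ)/def2-TZVP. The blind forecast of 25.5 kcal/mol for the barrier in enthalpy above the minimum at the reactant end of the path at PBE0-D3(BJ)/def2-TZVP//B3LYP-D3(BJ)/def2-SVP in the gas phase was 8.9 kcal/mol too high.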